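Which groups sit on or next to the reacting atoms of `CO[C+]([CH:4]=[CH2:2])[C:9](F)=[CH2:3]>>COC1=[C:9](F)[CH2:3][CH2:2][CH+:4]1`? C2 and C3 are terminal methylene carbons, each with two hydrogens and no other substituent. C4, double-bonded to C2, bears one hydrogen. C9, double-bonded to C3, bears a fluorine. Between C4 and C9 stands one further carbon, unlabelled, which carries a methoxy group and the formal positive charge. The step drawn here, read from left to right, is a 4 pi electrocyclic ring closure of a pentadienyl cation.

What is the reactant as a whole? It is an open chain of five carbons, running C2, C4, the methoxy-bearing carbon, C9, C3, and it has no ring. Two carbon-carbon double bonds flank the cationic centre, one on each side. The fluorine and the methoxy group stand on neighbouring carbons of the chain, and the hydrogen on C4 stands on the other neighbour of the cationic centre.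

Which bonds change, and between which atoms? One new bond forms: C2-C3, which joins the two methylene ends of the chain. No bond breaks. C2-C4 drops to a single bond, and C9-C3 drops to a single bond.

What stays as it was? As drawn, the bond to the fluorine and the two bonds of the methoxy oxygen remain single bonds on both sides of the arrow.

What is new in the product, `COC1=[C:9](F)[CH2:3][CH2:2][CH+:4]1`? A five-membered carbon ring has closed, with C2 and C3 as its two adjacent methylene groups. A new double bond links the fluorine-bearing C9 to the methoxy-bearing carbon, and C4, with its one hydrogen, now bears the formal positive charge.

Counted from the reactant at its lowest located minimum: electronic energies, gas phase, geometries from B3LYP-D3(BJ)/def2-SVP throughout.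

-1.0 kcal/mol: by so much this step's barrier moves from B3LYP-D3(BJ)/def2-SVP, 19.8 kcal/mol, to B3LYP-D3(BJ)/def2-TZVP, 18.8 kcal/mol.

For that change the class's median is +0.1 kcal/mol over 87 steps computed alike; eight of ten lie between -0.8 kcal/mol and +0.4 kcal/mol; this step lies under the lower end of that span.

The class's median move, +0.1 kcal/mol, is small: what counts on a next step of this class computed alike is the allowance: the barrier at B3LYP-D3(BJ)/def2-SVP with the median added came within 0.9 kcal/mol of the barrier at B3LYP-D3(BJ)/def2-TZVP in eight of ten or more of these steps.

For this step the sum did not come within the allowance: 19.9 kcal/mol, 1.1 kcal/mol from its barrier at B3LYP-D3(BJ)/def2-TZVP; with nothing added the two barriers lie 1.0 kcal/mol apart; this step is one of the 87 steps counted.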